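`O=C(C(F)(F)F)[C:5]#[N+:6][S-:1].c1csc([CH:4]=[O:2])c1`

Two bonds have to be made here, C5-C4 and S1-O2, in `O=C(C(F)(F)F)[C:5]#[N+:6][S-:1].c1csc([CH:4]=[O:2])c1>>O=C(C(F)(F)F)[C:5]1=[N:6][S:1][O:2][C@H:4]1c1cccs1`. As drawn, from left to right, this step is a 1,3-dipolar cycloaddition of a nitrile sulfide to a carbonyl group. This way round is one of two ways in which these two partners could add; calculation alone does not settle which way such partners take in an experiment.

Two molecules stand on the left. The nitrile sulfide has C5 triple-bonded to N6, which carries a formal positive charge, and N6 is bonded to S1, which carries a formal negative charge. The other neighbour of C5 is the carbonyl carbon of a trifluoroacetyl group, a ketone carbonyl with a trifluoromethyl group on its far side. The second molecule is an aldehyde on a thiophene ring. Its carbonyl carbon, C4, carries one hydrogen and is bonded to the ring carbon next to the ring sulfur, and O2 is its carbonyl oxygen.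

One neutral molecule stands on the right, with neither formal charge left. The new bond C5-C4 joins the nitrile carbon to the aldehyde carbon. The new bond S1-O2 joins the terminal sulfur to the aldehyde oxygen. No atom leaves either partner, and no bond is lost outright. C4-O2 drops to a single bond, and C5-N6, triple on the left, is drawn double on the right. The product has a new ring of five members. Its atoms run C5, N6, S1, O2, C4 and back to C5. C4 is now a stereocentre, drawn in one configuration, bearing its hydrogen and the thiophene ring.

All energies are electronic energies in the gas phase; reaction energies are differences between the separate, relaxed molecules of the two sides; only the level of the energy changes: the geometries are those of B3LYP-D3(BJ)/def2-SVP. At B3LYP-D3(BJ)/def2-SVP this step's reaction energy is -16.0 kcal/mol; at ωB97M-V/def2-TZVP it is -30.6 kcal/mol, a shift of -14.6 kcal/mol. In this class, with 63 steps counted, the shift has its median at -8.3 kcal/mol; -10.0 kcal/mol to -6.9 kcal/mol holds eight of ten; this step, not one of those counted, lies under that span. On a further step of the class, the class's rule gives its reaction energy at ωB97M-V/def2-TZVP as the one at B3LYP-D3(BJ)/def2-SVP less 8.3 kcal/mol, with a margin of 1.7 kcal/mol, as far as that span reaches from the median; that margin is on the change of level alone. Applied to this step, the rule turns -16.0 kcal/mol into -24.3 kcal/mol (less 8.3 kcal/mol), where ωB97M-V/def2-TZVP gives -30.6 kcal/mol, 6.3 kcal/mol away, outside the margin.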